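`CC[C:9](C(=O)OC)=[N+:3]=[N-:1].C[C:5]#[CH:8]`

Both reactions start from the same diazo compound, `CC[C:9](=[N+:3]=[N-:1])C(=O)OC`, and both reach a ring through the same two new bonds, C9-C8 and N1-C5, which form in the same step. In both, the diazo carbon C9 bonds to the alkyne carbon C8, which carries a hydrogen, and the terminal nitrogen N1 bonds to the alkyne carbon C5. The methyl case, as drawn, is `CC[C:9](C(=O)OC)=[N+:3]=[N-:1].C[C:5]#[CH:8]>>CC[C@:9]1(C(=O)OC)[N:3]=[N:1][C:5](C)=[CH:8]1`. The ring of the product has five atoms: C9, N3, N1, C5 and C8.

One thing differs: the group on C5. It is a methyl group in `C#CC` and a methylthio group in `C#CSC`. The change therefore sits on an atom that gains a bond. How high is the barrier in each member? What differs at the two transition states, and how evenly do the new bonds form? Where does the step end?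

Here the level is ωB97M-V/def2-TZVP//B3LYP-D3(BJ)/def2-SVP in the gas phase, energies are told in electronic energy and a barrier is measured from the separated molecules, save where something else is named. In the calculation, going from the methyl member to the methylthio member lowers the barrier in electronic energy above the separated molecules at ωB97M-V/def2-TZVP//B3LYP-D3(BJ)/def2-SVP in the gas phase by 4.0 kcal/mol, from 18.1 kcal/mol to 14.1 kcal/mol.

Now the transition states. The group stands on C5. The bond to ask about next is N1-C5. In the optimised structures, N1-C5 at the transition state of the methylthio member, 2.35 Å, is longer than that bond at the transition state of the methyl member, 2.28 Å. The other new bond closes at C8, the neighbour of C5. What length does C9-C8 have? The methyl member shows a C9-C8 distance of 2.20 Å at the transition state of the methyl member, and the methylthio member shows a C9-C8 distance of 2.17 Å at the transition state of the methylthio member.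

By bond order is meant the Wiberg bond order in the IAO basis, at B3LYP-D3(BJ)/def2-SVP. How far have the two forming bonds come? The calculation finds that the mean share of their change in bond order that the two forming bonds have made at the transition state of the methyl member, 28%, and that at the transition state of the methylthio member, 28%, are about the same. The transition state is early in both members. How evenly do they change? Here, the synchronicity at the transition state of the methylthio member, 0.82, is smaller than that at the transition state of the methyl member, 0.90.

Where does the step end? For the finished rings, the reaction energy in electronic energy between the separate, relaxed molecules of the two sides at ωB97M-V/def2-TZVP//B3LYP-D3(BJ)/def2-SVP in the gas phase for the methyl member, -48.6 kcal/mol, and that for the methylthio member, -48.8 kcal/mol, are about the same. A second computed comparison of barriers remains: the barrier in electronic energy above the separated molecules at B3LYP-D3(BJ)/def2-SVP in the gas phase for the methylthio member, 10.7 kcal/mol, is lower than that for the methyl member, 14.5 kcal/mol.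

And the N1-C5 distance at the transition state, how does it go with the barrier?

In this pair the lower barrier in electronic energy above the separated molecules at ωB97M-V/def2-TZVP//B3LYP-D3(BJ)/def2-SVP in the gas phase goes with the longer N1-C5 distance at the transition state.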